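Which bonds change when this allyl compound rearranges, and what stands on each side of the arrow?

Start at the reacting atoms of `O=[S@@:5](C(F)(F)F)[O:3][CH2:6][CH:2]=[CH2:1]>>O=[S@:5](C(F)(F)F)([CH2:1][CH:2]=[CH2:6])=[O:3]`, where a trifluoromethyl group and a doubly bonded oxygen sit on S5, and a vinyl group, C2 and C1, sits on C6. As drawn, from left to right, this step is a [2,3] rearrangement of an allyl sulfinate to an allyl sulfone.

The molecule on the left is allyl trifluoromethanesulfinate. Its S5 holds O3 by a single bond, and O3 is joined to the methylene carbon C6. C6 is bonded to C2, which carries one hydrogen, and C2 is joined by a double bond to the methylene end C1. The molecule on the right is allyl trifluoromethyl sulfone, in which S5 holds two oxygens by double bonds and two carbons by single bonds.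

The new bond is C1-S5, between the sulfur and the methylene end of the alkene. C6-O3 breaks, and O3 remains bonded to S5 alone. O3-S5 rises to a double bond. In the chain, C2-C6 rises to a double bond and C1-C2 drops to a single bond. C6 is now the methylene end of the alkene, and C1 is a methylene carbon between S5 and C2.

A reaction energy is the difference between the reactant and the product, each at its lowest located minimum; the two levels differ in how the energy is computed, not in the structures: the geometries are those of B3LYP-D3(BJ)/def2-SVP; the energies are electronic, in the gas phase. For this step the calculation gives a reaction energy of -6.2 kcal/mol at M06-2X/def2-TZVP and of -8.3 kcal/mol at ωB97M-V/def2-TZVP: a shift of -2.1 kcal/mol. Over 97 counted steps of this class, the median shift is -2.1 kcal/mol, with eight of ten between -2.4 kcal/mol and -1.8 kcal/mol; this step is among those counted and lies inside that span. For a further step of this class, the class's rule gives that step's reaction energy at ωB97M-V/def2-TZVP as the one at M06-2X/def2-TZVP less 2.1 kcal/mol, give or take 0.3 kcal/mol, that span's farthest reach from its median; it is the shift's spread that the margin measures: how near either level comes to the true value is another matter. Worked on this step, -6.2 kcal/mol less 2.1 kcal/mol makes -8.3 kcal/mol: the value at ωB97M-V/def2-TZVP, to the tenth.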